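`C[S@@:1](=O)[O:6][CH2:7][C:4](c1ccc(F)cc1)=[CH2:8]>>C[S@:1](=O)([CH2:8][C:4](c1ccc(F)cc1)=[CH2:7])=[O:6]`

`C[Si](C)(C)[C:4](=[CH2:8])[CH2:7][O:6][S@@:1](C)=O>>C[Si](C)(C)[C:4]([CH2:8][S@:1](C)(=O)=[O:6])=[CH2:7]`

The two reactions drawn here belong to one class: read from left to right, each is a [2,3] rearrangement of an allyl sulfinate to an allyl sulfone.

Both reactions share the same reacting framework. Each reactant is an allyl ester of methanesulfinic acid: the sulfur atom S1 carries a methyl group and a doubly bonded oxygen, and it is joined through O6 to the three-carbon allyl chain. In that chain, C7 is the methylene carbon bonded to O6, C4 is the middle carbon, and C8 is the terminal methylene carbon, drawn with a double bond to C4. In both the 4-fluorophenyl member and the trimethylsilyl member, the bond C8-S1 forms and the bond C7-O6 breaks in the same step. As drawn, C4-C7 rises to a double bond, C8-C4 drops to a single bond, and O6-S1 rises to a double bond. The one group that is changed stands directly on C4, the atom between the two chain ends, which is one of the reacting atoms but makes no new bond and has none broken. The 4-fluorophenyl member carries a para-fluorinated benzene ring there, and the trimethylsilyl member carries a silicon atom with three methyl groups. Each product is a methyl allyl sulfone, with S1 bonded to C8, two oxygens on S1 and a terminal methylene at C7.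

Two barriers that lie 1.0 kcal/mol or less apart count as too close to call; the level and the medium stay the same throughout: B3LYP-D3(BJ)/def2-SVP, in the gas phase; the zero of both barriers is the reactant at its lowest located minimum; the geometries come from B3LYP-D3(BJ)/def2-SVP for both kinds of energy, the harmonic frequencies from the same level; for the free energies every molecule counts as an ideal gas at 1 atm and 298.15 K.

For the 4-fluorophenyl member the barrier in electronic energy is 36.9 kcal/mol, for the trimethylsilyl member it is 33.7 kcal/mol: the trimethylsilyl member has the lower barrier, by 3.2 kcal/mol.

The barriers in free energy are 36.1 kcal/mol for the 4-fluorophenyl member and 33.5 kcal/mol for the trimethylsilyl member; the gap is 2.6 kcal/mol, and the lower barrier is the trimethylsilyl member's.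

From electronic energy to free energy the 4-fluorophenyl member's barrier moves by -0.8 kcal/mol and the trimethylsilyl member's by -0.2 kcal/mol: the gap (the trimethylsilyl member's barrier less the 4-fluorophenyl member's) goes from -3.2 kcal/mol to -2.6 kcal/mol and so moves by 0.6 kcal/mol.

Over 97 counted pairs, made of 65 reactions of this class, by size, the median move is 0.5 kcal/mol for a barrier and 0.7 kcal/mol for a gap, and eight gaps of ten move by 1.4 kcal/mol or less; of the 66 pairs whose gap is called in electronic energy, the order in free energy is the same in 44, the reverse in none and too close to call in 22; the count takes in this pair too.

For a further pair of this class, the gap in electronic energy stands for the gap in free energy, give or take 1.4 kcal/mol in eight cases of ten; the barriers themselves move no further in this class: 0.5 kcal/mol in the median against 0.7 kcal/mol; how true the harmonic treatment is lies outside these numbers.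

This pair's own move of the gap, 0.6 kcal/mol, lies within the 1.4 kcal/mol that covers eight cases of ten; the pair's order holds: the trimethylsilyl member has the lower barrier in electronic energy and in free energy.

How often such an estimate holds was counted on some computed cases of the class; for further cases it may hold less often.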